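`CC[n:3]1[n:8][c:7](C(C)(C)C)[o:9][c:2]1=O`

A: An ethyl group sits on N3, a tert-butyl group sits on C7, and C2 carries the carbonyl oxygen, all drawn here: `CC[n:3]1[n:8][c:7](C(C)(C)C)[o:9][c:2]1=O>>CC[N-:3][N+:8]#[C:7]C(C)(C)C.O=[C:2]=[O:9]`. The step drawn here, read from left to right, is a loss of carbon dioxide from a 1,3,4-oxadiazol-2(3H)-one to a nitrile imine.

B: Which bonds have to go?

A: Two bonds break, C7-O9 and N3-C2. C7-N8 rises to a triple bond, and C2-O9 rises to a double bond in the carbon dioxide, which leaves with the carbonyl oxygen. N3, N8 and C7 stay behind as the open chain, with a negative charge on N3 and a positive charge on N8.

B: What should the structures alone lead one to expect for the climb and for the energy of the step?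

A: The forecaster reasoned that forming carbon dioxide would pay back part of the cost of breaking the two bonds. It argued that the delocalized ring and the reactive dipole would resist. The forecaster thought that neither substituent would conjugate, so neither should ease the climb much. It expected the distortion to be large and the fragments to gain their stability only late. The forecaster concluded that the stability of carbon dioxide would roughly balance the lost ring and the cost of the dipole.

B: So how high is the saddle point?

A: Unless something else is named, barriers are counted from the reactant at its lowest located minimum and given in electronic energy, in the gas phase, at ωB97M-V/def2-TZVP//B3LYP-D3(BJ)/def2-SVP. The calculation gives a barrier of 58.0 kcal/mol above the reactant at its lowest located minimum, in electronic energy at ωB97M-V/def2-TZVP//B3LYP-D3(BJ)/def2-SVP in the gas phase. The blind forecast of 40.0 kcal/mol for the barrier in electronic energy above the reactant at its lowest located minimum at ωB97M-V/def2-TZVP//B3LYP-D3(BJ)/def2-SVP in the gas phase proved 18.0 kcal/mol too low.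

B: The path also has a minimum at its reactant end. What does a count from there give?

A: That start yields a barrier of 58.0 kcal/mol above the minimum at the reactant end of the path, in electronic energy at ωB97M-V/def2-TZVP//B3LYP-D3(BJ)/def2-SVP in the gas phase.

B: And with the geometries kept, under other levels?

A: The barrier in electronic energy above the reactant at its lowest located minimum in the gas phase, always with the saddle point and the minima on both sides as optimised at B3LYP-D3(BJ)/def2-SVP, comes to 53.2 kcal/mol at B3LYP-D3(BJ)/def2-SVP, 53.6 kcal/mol at B3LYP/6-31G(d), 49.8 kcal/mol at B3LYP-D3(BJ)/def2-TZVP, 60.0 kcal/mol at M06-2X/6-31G(d) and 58.0 kcal/mol at ωB97M-V/def2-TZVP.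

B: How does each compare with the level of the geometries?

A: Take the first comparison: with B3LYP-D3(BJ)/def2-SVP as the reference, B3LYP/6-31G(d)//B3LYP-D3(BJ)/def2-SVP moves the barrier, counted from the reactant at its lowest located minimum, by no more than 0.4 kcal/mol, in electronic energy in the gas phase: the two values count as about the same. A second one runs like this: with B3LYP-D3(BJ)/def2-SVP as the reference, B3LYP-D3(BJ)/def2-TZVP//B3LYP-D3(BJ)/def2-SVP gives a barrier, counted from the reactant at its lowest located minimum, that is 3.4 kcal/mol lower, in electronic energy in the gas phase. The third concerns another functional: with B3LYP-D3(BJ)/def2-SVP as the reference, M06-2X/6-31G(d)//B3LYP-D3(BJ)/def2-SVP gives a barrier, counted from the reactant at its lowest located minimum, that is 6.8 kcal/mol higher, in electronic energy in the gas phase.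

B: What do the continuum models do?

A: Four entries cover two solvents. For the polar one, at B3LYP-D3(BJ)/def2-SVP, in electronic energy, a conductor-like polarizable continuum model of acetonitrile in place of the gas phase lowers the barrier, counted from the reactant at its lowest located minimum, by 5.1 kcal/mol. Its second model gives this: at B3LYP-D3(BJ)/def2-SVP, in electronic energy, the SMD (solvation model based on density) continuum model of acetonitrile in place of the gas phase lowers the barrier, counted from the reactant at its lowest located minimum, by 4.1 kcal/mol. For the other solvent, at B3LYP-D3(BJ)/def2-SVP, in electronic energy, a conductor-like polarizable continuum model of toluene in place of the gas phase lowers the barrier, counted from the reactant at its lowest located minimum, by 2.6 kcal/mol. Its second model closes the set: at B3LYP-D3(BJ)/def2-SVP, in electronic energy, the SMD (solvation model based on density) continuum model of toluene in place of the gas phase lowers the barrier, counted from the reactant at its lowest located minimum, by 1.8 kcal/mol.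

B: Where does the step lead?

A: The path ends with a reaction energy of 49.2 kcal/mol between the minima at the two ends of the path, in electronic energy at ωB97M-V/def2-TZVP//B3LYP-D3(BJ)/def2-SVP in the gas phase. A second level gives a reaction energy of 42.9 kcal/mol between the minima at the two ends of the path, in electronic energy at B3LYP-D3(BJ)/def2-SVP in the gas phase. The separate molecules come to a reaction energy of 54.3 kcal/mol between the separate, relaxed molecules of the two sides, in electronic energy at ωB97M-V/def2-TZVP//B3LYP-D3(BJ)/def2-SVP in the gas phase. The blind forecast of 15.0 kcal/mol for the reaction energy in electronic energy between the separate, relaxed molecules of the two sides at ωB97M-V/def2-TZVP//B3LYP-D3(BJ)/def2-SVP in the gas phase proved 39.3 kcal/mol too low.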